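The forecaster pictured a cyclic group transfer on seeing the two structures. The reaction as drawn is `[H]/N=C(/N)[CH:9]=[O:4].C=[C:2]([O:3]C)[CH3:6]>>[H]/N=C(/N)[CH:9]([OH:4])[O:3]C.C=[C:2]=[CH2:6]`. Partner A is `[H]/N=C(/N)[CH:9]=[O:4]`, which bears O4 and C9, and partner B is `C=[C:2]([CH3:6])[O:3]C`, which bears C2, O3, C6 and H6. Partner A carries an aldehyde group at C9, with O4 as its oxygen, and the other substituent on C9 is an amidine carbon bearing an imine nitrogen and an amino group. In partner B, C2 is an alkene carbon that bears the methoxy oxygen O3 and the methyl carbon C6, and H6 is one of the methyl hydrogens. Two bonds form, O3-C9 and H6-O4, and two break, C6-H6 and C2-O3. C9-O4 drops to a single bond and C6-C2 rises to a double bond. C9 ends as a hemiacetal carbon, and the other product is allene. Counted round the reacting atoms, C9, O4, H6, C6, C2 and O3 make a ring of six atoms at the transition state.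

The forecaster reasoned that the step would have the topology of an ene reaction. It pictured the methyl group delivering its hydrogen to the carbonyl oxygen, and it pictured the methoxy oxygen migrating to the carbonyl carbon. It thought that the bond lost at the alkene would be a strong carbon-oxygen sigma bond. It expected the new pi system to be a cumulated one, and it reasoned that both features would make the reaction uphill and push the barrier up. It argued that little of the cost of breaking the carbon-oxygen bond would be repaid until the second carbon-carbon pi bond was well formed. The amidine substituent on C9, which is attached through carbon and withdraws electrons, was mistakenly thought to reduce the electrophilicity of the carbonyl carbon slightly, and on that premise the forecaster judged that this would give O3 no help in its attack. The forecaster expected a barrier typical of thermally forbidding pericyclic group transfers with carbon-oxygen cleavage. It reasoned that an uphill step would place the transition state late. It expected C2-O3 to be substantially stretched at that point. C6-H6 should be well elongated as well, and H6 should already lean toward O4.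

Unless something else is named, an energy here is an electronic energy at ωB97M-V/def2-TZVP on geometries from B3LYP-D3(BJ)/def2-SVP in the gas phase, and a barrier is counted from the separated molecules. The frontier orbitals of the separated molecules open the calculated picture. Partner A has the HOMO of partner A at -6.8 eV at B3LYP-D3(BJ)/def2-SVP and the LUMO of partner A at -2.1 eV at B3LYP-D3(BJ)/def2-SVP. Partner B has the HOMO of partner B at -6.0 eV at B3LYP-D3(BJ)/def2-SVP and the LUMO of partner B at 0.8 eV at B3LYP-D3(BJ)/def2-SVP. The gap from the HOMO of partner A to the LUMO of partner B at B3LYP-D3(BJ)/def2-SVP, 7.6 eV, is larger than the gap from the HOMO of partner B to the LUMO of partner A at B3LYP-D3(BJ)/def2-SVP, 3.9 eV.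

Between the two sides of the equation, the calculation sets a reaction energy in electronic energy between the separate, relaxed molecules of the two sides at ωB97M-V/def2-TZVP//B3LYP-D3(BJ)/def2-SVP in the gas phase that comes to 21.3 kcal/mol. For the climb itself, it gives a 65.5 kcal/mol barrier in electronic energy above the separated molecules at ωB97M-V/def2-TZVP//B3LYP-D3(BJ)/def2-SVP in the gas phase. The blind forecast of 52.0 kcal/mol for the barrier in electronic energy above the separated molecules at ωB97M-V/def2-TZVP//B3LYP-D3(BJ)/def2-SVP in the gas phase lies 13.5 kcal/mol under the calculated value.

The geometry of the saddle point is the next question, beginning with the two bonds that break. The optimised structures have C6-H6 at 1.10 Å at the reactant end of the path and C6-H6 at 1.51 Å at the transition state. The forecast of 1.35 Å for C6-H6 is 0.16 Å shorter than the calculated value. The second breaking bond appears as C2-O3 at 1.38 Å at the reactant end of the path and C2-O3 at 1.73 Å at the transition state. The forecast of 1.98 Å for C2-O3 is 0.25 Å longer than the calculated value.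

The two new bonds stand at O3-C9 at 1.54 Å and H6-O4 at 1.15 Å. Their final values are O3-C9 at 1.39 Å at the product end of the path and H6-O4 at 0.98 Å.

Bond orders give a second view of the same structure, and charges are IAO charges and bond orders are Wiberg bond orders in the IAO basis, at B3LYP-D3(BJ)/def2-SVP. The bond order of H6-O4 at the transition state, 0.50, is smaller than that of O3-C9, 0.75. The bond order of C6-H6 at the transition state, 0.36, is smaller than that of C2-O3, 0.54. The two bonds between the same atoms of the drawn double and single bonds appear as C9-O4 with a bond order of 1.17 at the transition state and C6-C2 with a bond order of 1.33. The charge passing between the molecules can be read at the same point: partner B has given up 0.18 e of charge at the transition state, and partner A has taken up 0.18 e of charge at the transition state.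

The course of the hydrogen transfer comes next: along the path C6-H6 and H6-O4 change together, and C6-H6 and H6-O4 are about equally far along at the transition state. For the whole path, along the path the bonds change in one stage. O3-C9 has made 76% of its change in bond order at the transition state, and H6-O4 has made 61% of its change in bond order. C6-H6 has made 64% of its change in bond order, and C2-O3 has made 48% of its change in bond order. The four forming and breaking bonds have made 62% of their change in bond order on average. On the position of the saddle point, the blind forecast that the transition state would be late holds: the saddle point is late.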